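Bonds to track in `COc1cccc([C:6]2=[CH:9][CH2:1][S:7][CH:2]=[CH:5]2)c1>>COc1cccc(/[C:6]([CH:9]=[CH2:1])=[CH:5]/[CH:2]=[S:7])c1`: S7-C1 has to break, and no new bond forms between atoms that start apart. Everything else in the drawing is double bonds changing place.

Reading the left side: the ring has six atoms as drawn, S7, C1, C9, C6, C5 and C2, with C1 as the saturated carbon and the aryl group with its methoxy substituent on C6. Double bonds stand at C9-C6 and C5-C2. Going across the arrow, S7-C2 rises to a double bond, C1-C9 rises to a double bond, and C6-C5 rises to a double bond. C9-C6 drops to a single bond and C5-C2 drops to a single bond. On the right side, S7 is the thiocarbonyl sulfur on C2, and C1 is the methylene end of the vinyl group on C6.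

As drawn, from left to right, this step is a six-electron ring opening of a 2H-thiopyran, in which the bond from sulfur to the saturated ring carbon breaks, to an open-chain thiocarbonyl compound with a cis middle double bond.

Note for later: the saddle point and the minima on both sides were optimised at B3LYP-D3(BJ)/def2-SVP, and every other level in these notes is a single point on those geometries. What I want from this step: how high is the barrier at the level that found the geometry? What does each single point give on the same structures? And how far does each of those numbers sit from the geometry's own value, and in which direction?

Convention for everything below: the level here is B3LYP-D3(BJ)/def2-SVP in the gas phase and the kind of energy electronic energy, save where another is named; a barrier is measured from the reactant at its lowest located minimum.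

The climb from the ring to the saddle point comes out as a 22.5 kcal/mol barrier at B3LYP-D3(BJ)/def2-SVP in the gas phase, in electronic energy, above the reactant at its lowest located minimum. Taking the single points one level at a time, the calculation has a 28.3 kcal/mol barrier at M06-2X/6-311+G(d,p)//B3LYP-D3(BJ)/def2-SVP in the gas phase, in electronic energy, above the reactant at its lowest located minimum. The next level brings a 28.1 kcal/mol barrier at PBE0-D3(BJ)/def2-TZVP//B3LYP-D3(BJ)/def2-SVP in the gas phase, in electronic energy, above the reactant at its lowest located minimum. The third single point comes to a 29.9 kcal/mol barrier at ωB97X-D/def2-TZVP//B3LYP-D3(BJ)/def2-SVP in the gas phase, in electronic energy, above the reactant at its lowest located minimum.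

Then the other end of the step, the open-chain product against the ring. On the optimised minima the computed value is a reaction energy of 14.1 kcal/mol at B3LYP-D3(BJ)/def2-SVP in the gas phase, in electronic energy, between the reactant and the product, each at its lowest located minimum. The single points bring a reaction energy of 17.0 kcal/mol at M06-2X/6-311+G(d,p)//B3LYP-D3(BJ)/def2-SVP in the gas phase, in electronic energy, between the reactant and the product, each at its lowest located minimum, and next a reaction energy of 19.6 kcal/mol at PBE0-D3(BJ)/def2-TZVP//B3LYP-D3(BJ)/def2-SVP in the gas phase, in electronic energy, between the reactant and the product, each at its lowest located minimum. Beside these stands a reaction energy of 18.1 kcal/mol at ωB97X-D/def2-TZVP//B3LYP-D3(BJ)/def2-SVP in the gas phase, in electronic energy, between the reactant and the product, each at its lowest located minimum.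

Now the shifts of the barrier, in the same order of levels. With B3LYP-D3(BJ)/def2-SVP as the reference, M06-2X/6-311+G(d,p)//B3LYP-D3(BJ)/def2-SVP gives a barrier, counted from the reactant at its lowest located minimum, that is 5.8 kcal/mol higher, in electronic energy in the gas phase. Next, with B3LYP-D3(BJ)/def2-SVP as the reference, PBE0-D3(BJ)/def2-TZVP//B3LYP-D3(BJ)/def2-SVP gives a barrier, counted from the reactant at its lowest located minimum, that is 5.6 kcal/mol higher, in electronic energy in the gas phase. And for the third single point, with B3LYP-D3(BJ)/def2-SVP as the reference, ωB97X-D/def2-TZVP//B3LYP-D3(BJ)/def2-SVP gives a barrier, counted from the reactant at its lowest located minimum, that is 7.4 kcal/mol higher, in electronic energy in the gas phase.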